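`[BH3-:6][NH3+:5].COC[C:8](c1ccncc1)=[O:4]>>[BH2:6][NH2:5].COC[C@@H:8](c1ccncc1)[OH:4]`

`[BH3-:6][NH3+:5].COC[C:8](c1ccc(C#N)cc1)=[O:4]>>[BH2:6][NH2:5].COC[C@H:8](c1ccc(C#N)cc1)[OH:4]`

The two reactions shown share their class: either one, taken from left to right as drawn, is a transfer of two hydrogens from an amine borane to a carbonyl group.

The single change between the two structures is the group on C8: a 4-pyridyl group in the 4-pyridyl member and a 4-cyanophenyl group in the 4-cyanophenyl member. On the left-hand side of each reaction stand two molecules. One is the amine borane, with three hydrogens on B6, three hydrogens on N5, a formal negative charge on boron and a formal positive charge on nitrogen. The other is a ketone, in which C8 is double-bonded to O4 and also carries a methoxymethyl group. On the right-hand side stand a neutral molecule, with two hydrogens on B6 and two on N5, and a secondary alcohol. Two bonds form, H5-O4 and H6-C8. Two bonds break, H5-N5 and B6-H6. C8-O4 drops to a single bond. On the right-hand side C8 carries four different groups and is drawn with a defined configuration. On each side the changed group is bonded directly to C8, an atom whose bonds change. The ring nitrogen of the 4-pyridyl member and the cyano group of the 4-cyanophenyl member stand across the ring from the ring carbon bonded to C8.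

For both members the reaction energy is taken between the separate, relaxed molecules of the two sides, right-hand side less left-hand side; reaction energies are ranked with their signs, the more negative being the lower, and not ranked at 1.0 kcal/mol or less apart; reactants and products keep their gas-phase structures, and the solvent model is applied to these in a single-point calculation; neither the kind of energy nor the level changes: each number is an electronic reaction energy at B3LYP-D3(BJ)/def2-SVP.

The reaction energies in the gas phase are -21.5 kcal/mol (the 4-pyridyl member) and -19.8 kcal/mol (the 4-cyanophenyl member), so that the 4-pyridyl member lies 1.7 kcal/mol lower.

In a conductor-like polarizable continuum model of toluene the reaction energy of the 4-pyridyl member is -15.6 kcal/mol and that of the 4-cyanophenyl member -14.4 kcal/mol; the difference comes to 1.2 kcal/mol, and the lower value belongs to the 4-pyridyl member.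

The 4-cyanophenyl member's reaction energy less the 4-pyridyl member's equals the energy of an exchange on paper, in which the 4-cyanophenyl member's reaction runs forwards and the 4-pyridyl member's backwards.

The step from the gas phase to the conductor-like model of toluene changes the reaction energy of the 4-pyridyl member by +5.9 kcal/mol and that of the 4-cyanophenyl member by +5.4 kcal/mol; with its sign, the difference is +1.7 kcal/mol before and +1.2 kcal/mol after the change, 0.5 kcal/mol apart.

For this class the count runs over 271 pairs, which draw on 249 reactions: this change of medium shifts a reaction energy by 5.8 kcal/mol and the difference within a pair by 0.4 kcal/mol, median sizes; in eight pairs out of ten the difference changes by at most 0.7 kcal/mol; a lower member can be named in the gas phase in 198 pairs: in the conductor-like model of toluene the same member is lower in 190, the other in none, and the call is too close in 8; that count includes this pair.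

In the case of one more pair from this class, the difference in the conductor-like model of toluene can be put equal to the one in the gas phase, a rule that is off by 0.7 kcal/mol or less eight times out of ten; the lower member stays the lower in 190 of 198 pairs that can be ranked; for a single reaction energy the median shift is 5.8 kcal/mol, two times the difference's 0.4 kcal/mol or more; the 0.7 kcal/mol reflects how the differences scatter, not how accurate the continuum model is.

For this pair the rule is off by 0.5 kcal/mol, a miss within the 0.7 kcal/mol that covers eight pairs in ten; and the 4-pyridyl member keeps the lower reaction energy from the gas phase to the conductor-like model of toluene.

How often such an estimate holds was counted on some computed cases of the class; for further cases it may hold less often.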